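What do the two sides of this step look like, and which atoms end up joined?

Start with the groups in the reaction as drawn, `Fc1ccccc1[C:3]#[N+:9][S-:8].OC[C:4]#[CH:6]>>OC[c:4]1[s:8][n:9][c:3](-c2ccccc2F)[cH:6]1`: C3 carries a fluorophenyl ring, with the fluorine on the ring carbon next to the point of attachment, C4 carries a hydroxymethyl group, and C6 carries one hydrogen.

As drawn, from left to right, this step is a 1,3-dipolar cycloaddition of a nitrile sulfide to an alkyne.

The nitrile sulfide is a chain of three atoms, C3, N9 and S8, with a triple bond C3-N9, a formal positive charge on N9 and a formal negative charge on S8. The alkyne is a terminal one: C4 and C6 share the triple bond, and C6 is the end of the chain. The product is one molecule, an isothiazole, whose five-membered ring holds one sulfur, one nitrogen and three carbons. Two bonds are new on the product side: C3-C6 forms between the nitrile carbon and the hydrogen-bearing end of the alkyne, and S8-C4 forms between the sulfur and the carbon with the hydroxymethyl group. What is gone are the two triple bonds: C3-N9 and C6-C4 are each drawn as ring bonds of the product, and the formal charges on N9 and S8 are gone as well.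

The comparison is of electronic energies in the gas phase; the geometries come from B3LYP-D3(BJ)/def2-SVP and stay the same at both levels; a reaction energy is the difference between the separate, relaxed molecules of the two sides. At B3LYP-D3(BJ)/def2-SVP this step's reaction energy is -83.1 kcal/mol; at B3LYP-D3(BJ)/def2-TZVP it is -79.2 kcal/mol; that is a shift of +3.9 kcal/mol. Over 396 counted steps of this class, the shift has a median of +3.0 kcal/mol, eight of ten from +1.8 kcal/mol to +4.3 kcal/mol; this step is among those counted and lies inside that span. With a further step of this class in hand, add 3.0 kcal/mol to the value at B3LYP-D3(BJ)/def2-SVP, and the result estimates its reaction energy at B3LYP-D3(BJ)/def2-TZVP; the margin is 1.3 kcal/mol (how far the span above reaches from its median); the margin tells how well the one level can stand in for the other in this class, not how accurate either is. For this step the rule yields -83.1 kcal/mol plus 3.0 kcal/mol, that is -80.1 kcal/mol; the calculation at B3LYP-D3(BJ)/def2-TZVP has -79.2 kcal/mol, a gap of 0.9 kcal/mol, inside the margin.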